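On seeing `C[CH2:3][S:2][S@:4](C1OCCO1)=[O:1]>>C[CH:3]=[S:2].C1COC([S:4][OH:1])O1`, the forecaster pictured O1 on S4 reaching back over S2-S4 to pluck H3 from C3 in a single cyclic motion. As drawn, from left to right, this step is a syn elimination of a thiosulfinate over five centres, giving a thiocarbonyl compound and a sulfenic acid.

What can be read off the drawing alone? C3 carries a methyl group, H3 and S2. S2 is joined to S4, and S4 carries O1 and the ring carbon that lies between the two oxygens of the dioxolane. H3-C3 breaks, H3-O1 forms, S2-S4 breaks, S4-O1 drops to a single bond, and C3-S2 rises to a double bond.

What would all of that cost? The forecaster reasoned that S2-S4 would be weaker than a carbon-sulfur bond and so would cost less to cleave. The forecaster argued that a carbon-hydrogen bond would still have to break in a neutral gas-phase process. The methyl group on C3 should mildly help the developing thiocarbonyl. The oxygens of the dioxolane ring should make S4 a better leaving partner. They should also dampen the basicity of O1, and the forecaster judged that these two effects would roughly offset.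

And the geometry at the top of the climb? H3 should stand roughly midway between C3 and O1. S2-S4 should already be elongated at that point. The forecaster concluded that the transition state would be central.

What has to be known first is the height of the climb, and how much that figure depends on the method. Every figure needs its frame: the level is ωB97M-V/def2-TZVP//B3LYP-D3(BJ)/def2-SVP in the gas phase, the energies are given in electronic energy and a barrier is counted from the reactant at its lowest located minimum, unless something else is named. On the geometries optimised at B3LYP-D3(BJ)/def2-SVP, the saddle point's and those of the minima on both sides, the barrier in electronic energy above the reactant at its lowest located minimum in the gas phase comes to 19.0 kcal/mol at B3LYP-D3(BJ)/def2-SVP, 23.3 kcal/mol at B3LYP-D3(BJ)/6-31G(d), 26.8 kcal/mol at B3LYP-D3(BJ)/def2-TZVP, 27.0 kcal/mol at PBE0-D3(BJ)/def2-TZVP and 29.8 kcal/mol at ωB97M-V/def2-TZVP. The blind forecast of 30.0 kcal/mol for the barrier in electronic energy above the reactant at its lowest located minimum at ωB97M-V/def2-TZVP//B3LYP-D3(BJ)/def2-SVP in the gas phase proved 0.2 kcal/mol too high, which counts as a hit.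

How do the two sides of the step compare? The calculation assigns the step a reaction energy of 19.4 kcal/mol at ωB97M-V/def2-TZVP//B3LYP-D3(BJ)/def2-SVP in the gas phase, in electronic energy, between the separate, relaxed molecules of the two sides.

The next thing to ask is where H3 stands at the saddle point, and the carbon end comes up for inspection. The optimised structures have H3-C3 at 1.10 Å at the reactant end of the path and H3-C3 at 1.39 Å at the transition state. The forecast of 1.35 Å for H3-C3 proved 0.04 Å too short, which counts as a hit.

What of the oxygen end, judged from the finished sulfenic acid? The path closes with H3-O1 at 0.98 Å at the product end of the path, and the saddle point has H3-O1 at 1.21 Å at the transition state. The forecast of 1.30 Å for H3-O1 proved 0.09 Å too long, which counts as a hit.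

The link between the two sulfur atoms still needs its distances. Here the computed geometries give S2-S4 at 2.20 Å at the reactant end of the path and S2-S4 at 2.59 Å at the transition state.

Distances alone leave the electrons out of account, so a second measure is needed. The charges are IAO charges and the bond orders are of Wiberg's kind, in the IAO basis, at B3LYP-D3(BJ)/def2-SVP. What do the bonds to H3 carry at the saddle point? They carry an H3-O1 bond order of 0.47 at the transition state and an H3-C3 bond order of 0.41. The bond order of H3-C3 at the transition state, 0.41, and that of S2-S4, 0.40, are about the same. The bond between carbon and sulfur has its own figure, a C3-S2 bond order of 1.38 at the transition state.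

Where does the charge sit on the atoms around the sulfinyl group? The path opens with S4 with a charge of 0.86 e at the reactant end of the path and O1 with a charge of -0.82 e. Next come S4 with a charge of 0.56 e at the transition state and O1 with a charge of -0.64 e. For the migrating atom the pair is H3 with a charge of 0.16 e at the reactant end of the path and H3 with a charge of 0.24 e at the transition state.

Does the change come in one sweep or in pieces? Along the path the bonds change in one stage, and along the path H3-C3 and H3-O1 change together.

How far has each bond come at the saddle point? For the bond that loses its hydrogen, H3-C3 has covered 57% of the way to its product bond order at the transition state. For the bond that receives it, H3-O1 has covered 55% of the way to its product bond order. For the link between the sulfur atoms, S2-S4 has covered 51% of the way to its product bond order. Is there one figure for the whole step? The three forming and breaking bonds have made 54% of their change in bond order on average.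

The position of the saddle point remains. The blind forecast that the transition state would be central holds: the saddle point is central.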